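How can one saddle point carry so many different barriers, and which one is the barrier for this step?

Start with the bonds in the step as drawn, `C[c:8]1c(=O)o[cH:5][cH:9][cH:1]1.CO[C:3]#[C:6]C>>CO[C:3]1=[C:6](C)[C@@H:5]2OC(=O)[C@@:8]1(C)[CH:1]=[CH:9]2`: C8-C3 and C5-C6 form, and no bond breaks. In the drawing, C3-C6 goes from a triple to a double bond. C8-C1 and C9-C5 each drop to a single bond, and C1-C9 rises to a double bond. The step drawn here, read from left to right, is a Diels-Alder reaction of a 2-pyrone with an alkyne.

The drawing leaves two questions open. In which kind of energy do we measure the climb to the saddle point? From which starting point do we count it?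

Take one convention to begin with: what follows is electronic energy at ωB97M-V/def2-TZVP on geometries from B3LYP-D3(BJ)/def2-SVP in the gas phase wherever nothing else is named, with each barrier counted from the separated molecules. On that convention the step has a 23.2 kcal/mol barrier in electronic energy above the separated molecules at ωB97M-V/def2-TZVP//B3LYP-D3(BJ)/def2-SVP in the gas phase. Now walk through the kinds of energy, one at a time. The next kind brings a 24.1 kcal/mol barrier in electronic energy with zero-point energy above the separated molecules at ωB97M-V/def2-TZVP//B3LYP-D3(BJ)/def2-SVP in the gas phase. Then comes a 23.4 kcal/mol barrier in enthalpy above the separated molecules at ωB97M-V/def2-TZVP//B3LYP-D3(BJ)/def2-SVP in the gas phase.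

The free energy of activation is the gap in Gibbs energy between the saddle point and the starting molecules, the quantity that enters a rate expression. The harmonic treatment gives a 38.4 kcal/mol barrier in free energy (harmonic, 1 atm) above the separated molecules at ωB97M-V/def2-TZVP//B3LYP-D3(BJ)/def2-SVP in the gas phase. Going from electronic energy to free energy (harmonic, 1 atm) at B3LYP-D3(BJ)/def2-SVP in the gas phase raises the barrier, counted from the separated molecules, by 15.2 kcal/mol. Grimme's handling of the low modes gives a 38.3 kcal/mol barrier in free energy (low modes after Grimme, 1 atm) above the separated molecules at ωB97M-V/def2-TZVP//B3LYP-D3(BJ)/def2-SVP in the gas phase. A change of standard state leads to a 36.5 kcal/mol barrier in free energy (harmonic, 1 M) above the separated molecules at ωB97M-V/def2-TZVP//B3LYP-D3(BJ)/def2-SVP in the gas phase. With that standard state and the low modes after Grimme, the step shows a 36.4 kcal/mol barrier in free energy (low modes after Grimme, 1 M) above the separated molecules at ωB97M-V/def2-TZVP//B3LYP-D3(BJ)/def2-SVP in the gas phase.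

Now the starting point. With the complex as zero, the saddle point has a 29.7 kcal/mol barrier in electronic energy above the complex of the two partners at ωB97M-V/def2-TZVP//B3LYP-D3(BJ)/def2-SVP in the gas phase. The free energy from that zero comes to a 31.3 kcal/mol barrier in free energy (low modes after Grimme, 1 M) above the complex of the two partners at ωB97M-V/def2-TZVP//B3LYP-D3(BJ)/def2-SVP in the gas phase. Counted from the complex of the two partners the barrier in electronic energy at B3LYP-D3(BJ)/def2-SVP in the gas phase is 9.1 kcal/mol higher than counted from the separated molecules. One caution: in a basis of this size each partner borrows the other's basis functions once the two are close, which lowers the complex and the transition state by a few kcal/mol against the separated molecules (basis-set superposition).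

Where does the step lead? The step has a reaction energy in electronic energy between the minima at the two ends of the path at ωB97M-V/def2-TZVP//B3LYP-D3(BJ)/def2-SVP in the gas phase that comes to -37.3 kcal/mol. The path has a reaction energy in electronic energy between the minima at the two ends of the path at B3LYP-D3(BJ)/def2-SVP in the gas phase that comes to -30.8 kcal/mol.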